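`C[CH:7]=[N+:5]=[N-:8].Fc1c(F)c(F)c(C[C:3]#[CH:2])c(F)c1F`

Five atoms make up the ring in which the bonds change: C7, N5 and N8 from one partner, C3 and C2 from the other. What goes in and what comes out, as drawn, is `C[CH:7]=[N+:5]=[N-:8].Fc1c(F)c(F)c(C[C:3]#[CH:2])c(F)c1F>>C[C@H:7]1[N:5]=[N:8][CH:2]=[C:3]1Cc1c(F)c(F)c(F)c(F)c1F`.

The step drawn here, read from left to right, is a 1,3-dipolar cycloaddition of a diazo compound to an alkyne.

On the left, C7 carries a methyl group and a hydrogen and is double-bonded to N5, the central nitrogen, which carries the plus charge; N8 is the outer nitrogen and carries the minus charge. The other partner is a terminal alkyne: C2 carries a hydrogen, and C3 carries a methylene group leading to a pentafluorophenyl ring. On the right, C7 is joined to C3 and N8 to C2, so the five atoms are closed into a ring with no formal charges left. C7 now has four different groups on it: hydrogen, methyl, N5 and C3. C2 and C3 both end up in the ring, C2 still carrying its hydrogen and C3 its methylene group.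

Two bonds form, C7-C3 and N8-C2. C7-N5 drops to a single bond. C3-C2 is drawn triple on the left and double on the right, and N5-N8 is drawn double on both sides. The methylene group and the fluorinated ring stand outside the five atoms.

Now the ground rules for the numbers. The level is B3LYP-D3(BJ)/def2-SVP in the gas phase, the energies are given in electronic energy and a barrier is counted from the complex of the two partners, unless something else is named. Bond orders are Wiberg bond orders in the IAO basis and charges are IAO charges.

Take the two pairs that have to join, C7 with C3 and N8 with C2: at 2% of the stretch of the path in which the bonds change, the electronic energy at B3LYP-D3(BJ)/def2-SVP in the gas phase is 9.1 kcal/mol above the complex of the two partners, with C7-C3 at 2.64 Å (bond order 0.06), N8-C2 at 2.60 Å (0.06).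

Where does the transition state lie on this stretch? The transition state is reached at 31% of the stretch of the path in which the bonds change. How high is it? The calculation gives a barrier of 15.8 kcal/mol above the complex of the two partners, in electronic energy at B3LYP-D3(BJ)/def2-SVP in the gas phase. Beside it stands a barrier of 17.3 kcal/mol above the complex of the two partners, in electronic energy at ωB97M-V/def2-TZVP//B3LYP-D3(BJ)/def2-SVP in the gas phase.

How much of the change in C7-C3 and N8-C2 has happened at that point? The two forming bonds have made 26% of their change in bond order at the transition state, on average: by that measure (under 40% early, over 60% late) it is early; where it lies on the way, in per cent of the stretch, is another measure. The path has a single stage.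

Back to C7-C3 and N8-C2: at 73% of the stretch of the path in which the bonds change, the electronic energy at B3LYP-D3(BJ)/def2-SVP in the gas phase is 14.7 kcal/mol below the complex of the two partners, with C7-C3 at 1.74 Å (bond order 0.86), N8-C2 at 1.90 Å (0.76). The point at 73% of that stretch is not the path's end: its energy stands 37.7 kcal/mol above the minimum at the product end of the path. The step has a -52.4 kcal/mol reaction energy between the minima at the two ends of the path, in electronic energy at B3LYP-D3(BJ)/def2-SVP in the gas phase.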